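`c1csc([C:4]#[N+:7][O-:9])c1.Br[CH:5]=[CH2:1]`

Notes to self on this step. Ring to watch: C4, N7, O9, C5 and C1, five atoms, closed by the two bonds that form, C4-C1 and O9-C5. Drawn out, the step is `c1csc([C:4]#[N+:7][O-:9])c1.Br[CH:5]=[CH2:1]>>Br[C@H:5]1[O:9][N:7]=[C:4](c2cccs2)[CH2:1]1`.

Taken apart, the left partner is `[O-:9][N+:7]#[C:4]c1cccs1`: C4 carries the thiophene ring and is triply bonded to N7, N7 has the formal plus charge, and O9 on N7 has the formal minus charge. The right partner is `[CH2:1]=[CH:5]Br`: a double bond C1-C5, with bromine on C5 and C1 as the methylene end. The product is `Br[C@@H:5]1[CH2:1][C:4](c2cccs2)=[N:7][O:9]1`. Read around its ring: C5 still holds the bromine and is now bonded to O9 and C1, C1 is bonded to C4, C4 still holds the thiophene ring and is double-bonded to N7, and N7 is bonded to O9. So the carbon end of the left partner takes the methylene carbon, and the oxygen end takes the bromine-bearing carbon. C1-C5 drops to a single bond. C4-N7 is drawn triple on the left and double on the right. Both formal charges are gone in the drawn product.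

The step drawn here, read from left to right, is a 1,3-dipolar cycloaddition of a nitrile oxide to an alkene.

Conventions for everything below: here the level is B3LYP-D3(BJ)/def2-SVP in the gas phase, energies are told in electronic energy and a barrier is measured from the complex of the two partners, save where something else is named. One more convention: bond orders are Wiberg bond orders in the IAO basis.

What stays open comes one question at a time. Where does the transition state lie? The transition state is reached at 30% of the stretch of the path in which the bonds change. At that point the atoms to read are C4, C1, O9 and C5, the two pairs of the new bonds. 30% into the stretch of the path in which the bonds change, the electronic energy at B3LYP-D3(BJ)/def2-SVP in the gas phase stands at 16.0 kcal/mol above the complex of the two partners; C4-C1 is 2.16 Å long (bond order 0.32), O9-C5 is 2.38 Å long (0.21).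

How high is the climb? The calculation gives a barrier of 16.0 kcal/mol at B3LYP-D3(BJ)/def2-SVP in the gas phase, in electronic energy, above the complex of the two partners. Beside it stands a barrier of 18.4 kcal/mol at ωB97M-V/def2-TZVP//B3LYP-D3(BJ)/def2-SVP in the gas phase, in electronic energy, above the complex of the two partners.

How far have the bond changes come at the transition state? Judged by how far the bond changes have come at the transition state, 26% on average (under 40% early, over 60% late), the transition state is early; the per cent of the stretch says where it lies on the way, which is another measure.

Do C4-C1 and O9-C5 change together or one after the other? Along the path C4-C1 changes before O9-C5. Where does each of the two pass its midpoint? C4-C1 is half changed at 40% of the stretch of the path in which the bonds change, and O9-C5 is half changed at 58% of that stretch. The path has a single stage.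

Now back to C4-C1 and O9-C5, the two bonds that form. 98% into the stretch of the path in which the bonds change, the electronic energy at B3LYP-D3(BJ)/def2-SVP in the gas phase stands at 34.3 kcal/mol below the complex of the two partners; C4-C1 is 1.54 Å long (bond order 0.98), O9-C5 is 1.53 Å long (0.91). At 98% of that stretch the path is not yet at its end: the energy there lies 6.4 kcal/mol above the minimum at the product end of the path. For the whole step the calculation finds a -40.7 kcal/mol reaction energy at B3LYP-D3(BJ)/def2-SVP in the gas phase, in electronic energy, between the minima at the two ends of the path. On the same geometries the more reliable ωB97M-V/def2-TZVP gives this step a reaction energy of -49.7 kcal/mol.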